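Which bonds change in this step, and how high is its barrier in the calculation?

Start with what the drawing places on the reacting atoms: `C[SiH:6](C)[C:7](c1ccncc1)=[O:8]>>C[SiH:6](C)[O:8][C:7]c1ccncc1`. The step drawn here, read from left to right, is a 1,2-shift of silicon from carbon to oxygen in an acylsilane.

In the reactant, Si6 carries two methyl groups and one hydrogen, and its fourth bond goes to C7. C7 is the carbonyl carbon, with a double bond to O8 and a single bond to a pyridine ring. That ring has six atoms, one of them nitrogen, and the ring carbon attached to C7 stands opposite the nitrogen. O8 is bonded to C7 alone.

Now read across the arrow. Si6-C7 breaks and Si6-O8 forms. C7-O8 drops to a single bond. O8 has two partners in the product, Si6 and C7, and it links silicon to carbon. C7 has two bonds there, one to O8 and one to the ring carbon, and it bears no hydrogen: as drawn, it is a carbene carbon. Both structures are neutral, with no formal charge on any atom.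

A barrier is counted from the reactant at its lowest located minimum; a solvent model enters by single points alone, on the geometries optimised in the gas phase; all barriers rest on electronic energies from B3LYP-D3(BJ)/def2-SVP. This step's barrier stands at 37.3 kcal/mol in the gas phase and at 38.0 kcal/mol in a conductor-like polarizable continuum model of toluene; that makes a shift of +0.7 kcal/mol. Looking at all 105 counted steps of this class, the shifts centre on a median of +0.5 kcal/mol, with eight of ten inside +0.1 kcal/mol to +0.9 kcal/mol; this step is one of the counted; it lies within that span. Should a further step of the class come up, add 0.5 kcal/mol to the value in the gas phase, and the result estimates that step's barrier in the conductor-like model of toluene, in most cases within 0.4 kcal/mol, the farthest that the span runs from its median; the margin is on the shift alone, not on how true the continuum model is; more than half of the median shift is margin here (0.4 kcal/mol of 0.5 kcal/mol): the direction carries to a further step, the size much less so. With this step's own numbers the rule reads 37.3 kcal/mol plus 0.5 kcal/mol, or 37.8 kcal/mol; computed in the conductor-like model of toluene, the barrier is 38.0 kcal/mol; the two lie 0.2 kcal/mol apart, inside the margin; without the 0.5 kcal/mol of the rule the gap is 0.7 kcal/mol.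

How often such an estimate holds was counted on some computed cases of the class; for further cases it may hold less often.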